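`C[N+:3](=[CH2:9])[C-:2](c1ccncc1)[CH:7]=[C:5](C)[CH3:10]`

How does swapping the ethyl group on C2 for a 4-pyridyl group change this hydrogen shift?

Let us start with what stays the same in both reactions. Each has the same chain of atoms: a methylene carbon, C9, is double-bonded to N3, which also bears a methyl group and is joined to C2. C2 is joined to C7, and C7 is double-bonded to C5, which carries two methyl groups, one of them C10. As drawn, N3 has the formal positive charge and C2 the formal negative one. Here is the 4-pyridyl reaction, `C[N+:3](=[CH2:9])[C-:2](c1ccncc1)[CH:7]=[C:5](C)[CH3:10]>>C[N:3]([CH3:9])/[C:2](c1ccncc1)=[CH:7]\[C:5](C)=[CH2:10]`, and here is the ethyl reaction, `CC[C-:2]([N+:3](C)=[CH2:9])[CH:7]=[C:5](C)[CH3:10]>>CC/[C:2]([N:3](C)[CH3:9])=[CH:7]/[C:5](C)=[CH2:10]`.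

H10 moves from C10 to C9: H10-C10 breaks and H10-C9 forms. In the drawing, N3-C9 drops to a single bond, C5-C7 drops to a single bond, C7-C2 rises to a double bond and C10-C5 rises to a double bond.

The one change is the group on C2. C2 itself belongs to neither H10-C10 nor H10-C9. It sits next to N3, the neighbour of C9, and next to C7, the neighbour of C5.

What is open? How high is the barrier in each member? How have the two bonds to H10 come along at the transition state? What charge sits on C9 and C10 there? Where does each reaction end?

For the energies, what follows is electronic energy at ωB97M-V/def2-TZVP on geometries from B3LYP-D3(BJ)/def2-SVP in the gas phase, with each barrier counted from the reactant at its lowest located minimum, wherever nothing else is named. In the calculation, from the ethyl member to the 4-pyridyl member the barrier in electronic energy above the reactant at its lowest located minimum at ωB97M-V/def2-TZVP//B3LYP-D3(BJ)/def2-SVP in the gas phase goes up by 2.3 kcal/mol, from 8.2 kcal/mol to 10.5 kcal/mol.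

Now to each transition state. By bond order is meant the Wiberg bond order in the IAO basis, by charge the IAO charge, at B3LYP-D3(BJ)/def2-SVP. Along the path, the transition state is early in both members. The route from C2 to C9 runs through N3 alone. How has H10-C9 come along, set against H10-C10? The calculation finds that H10-C10 and H10-C9 are about equally far along at the transition state of the ethyl member, and H10-C10 and H10-C9 are about equally far along at the transition state of the 4-pyridyl member. Side by side, the two members are about the same in the share of its change in bond order that H10-C9 has made, the share of its change in bond order that H10-C10 has made and the charge on H10, all at the transition state.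

Next, the end of the step. The 4-pyridyl member arrives at `C=C(C)/C=C(/c1ccncc1)N(C)C`, the ethyl member at `C=C(C)/C=C(/CC)N(C)C`. For these two ends, the reaction energy in electronic energy between the reactant and the product, each at its lowest located minimum at ωB97M-V/def2-TZVP//B3LYP-D3(BJ)/def2-SVP in the gas phase for the ethyl member, -25.0 kcal/mol, is lower than that for the 4-pyridyl member, -22.3 kcal/mol. The geometry method has its own barriers as well, and there the barrier in electronic energy above the reactant at its lowest located minimum at B3LYP-D3(BJ)/def2-SVP in the gas phase for the 4-pyridyl member, 7.9 kcal/mol, is higher than that for the ethyl member, 5.7 kcal/mol.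

Back at the transition state, what charge does C9 carry, two bonds from C2? The charge on C9 at the transition state of the 4-pyridyl member, -0.28 e, is more positive than that at the transition state of the ethyl member, -0.32 e. At C10, the carbon that H10 leaves, the charge on C10 at the transition state of the ethyl member, -0.39 e, is more negative than that at the transition state of the 4-pyridyl member, -0.36 e.

Does the barrier go along with the charge on C9?

In this pair the lower barrier in electronic energy above the reactant at its lowest located minimum at ωB97M-V/def2-TZVP//B3LYP-D3(BJ)/def2-SVP in the gas phase goes with the more negative charge on C9 at the transition state.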